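How much do the two kinds of calculation differ on the barrier of this step, and what do I allow for on a next one?

Take the drawing as it stands, and read off the groups on and next to the reacting atoms: `[CH2:6]=[S+:2][O-:7].C[C:4](C)=[CH:3]C(F)(F)F>>C[C:4]1(C)[CH2:6][S:2][O:7][C@H:3]1C(F)(F)F`.

As drawn, from left to right, this step is a 1,3-dipolar cycloaddition of a sulfine (a thiocarbonyl oxide) to an alkene.

On the left stands the sulfine, a chain of three atoms. C6 is a bare methylene end with two hydrogens, joined by a double bond to S2, and S2 carries O7 as its one other neighbour. S2 bears the formal positive charge and O7 the formal negative charge. The alkene has two different ends. C4 carries two methyl groups and no hydrogen. C3 carries one hydrogen and the trifluoromethyl group, whose three fluorine atoms are bonded to the carbon next to C3. The two ends of the sulfine chain are C6 and O7, and the two ends of the alkene double bond are C4 and C3.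

Now the bonds. The labels pair the ends of the two molecules: C6 meets C4, and O7 meets C3. Two bonds form, C6-C4 and O7-C3. C6-S2 drops to a single bond, and C4-C3 drops to a single bond.

What is new in the product is a five-membered ring of C4, C6, S2, O7 and C3, with no formal charge left on S2 or O7. C4 is now a quaternary ring carbon that keeps its two methyl groups. C3 holds its hydrogen and the trifluoromethyl group beside the new bond to oxygen, and it is drawn as a stereocentre of one configuration.

Barriers from the separated molecules, in electronic energy, in the gas phase, on geometries optimised at B3LYP-D3(BJ)/def2-SVP.

At B3LYP/def2-SVP this step's barrier is 21.5 kcal/mol, at B3LYP-D3(BJ)/def2-SVP 12.3 kcal/mol: a move by -9.2 kcal/mol.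

The 423 steps of its class computed alike show -10.3 kcal/mol in the median for that change, eight of ten between -12.4 kcal/mol and -8.1 kcal/mol: this step lies inside that span.

In eight of ten or more of these steps the class's median, added to the barrier at B3LYP/def2-SVP, gave the barrier at B3LYP-D3(BJ)/def2-SVP to within 2.2 kcal/mol: on a next step of the class computed alike allow for that much.

For this step too the sum came within the allowance: 11.2 kcal/mol, 1.1 kcal/mol from its barrier at B3LYP-D3(BJ)/def2-SVP. The def2-SVP basis is too small for the bonds of oxidised sulfur. With the geometries unchanged, a better level, ωB97M-V/def2-TZVP, gives this step a barrier of 24.6 kcal/mol.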